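The thought that comes on seeing `Fc1cccc([N:8]=[N+:2]=[N-:6])c1.COC[C:7]#[CH:3]>>COC[c:7]1[n:6][n:2][n:8](-c2cccc(F)c2)[cH:3]1` is of a ring: three nitrogens and two alkyne carbons end up as the five atoms of one ring. The step drawn here, read from left to right, is a 1,3-dipolar cycloaddition of an azide to an alkyne. Partner A is `[N-:6]=[N+:2]=[N:8]c1cccc(F)c1`, which bears N2, N6 and N8, and partner B is `[CH:3]#[C:7]COC`, which bears C3 and C7. On the left, N8 bears the fluorinated aryl ring, C7 bears the methoxymethyl group and C3 bears hydrogen. Two bonds must form, N8-C3 and N6-C7.

The forecaster pictured a single pericyclic event. It reasoned that the aryl group on N8 would draw electron density from that end of the azide, and so mistook N6 for the more nucleophilic terminus, which in an azide is the substituted nitrogen, here N8. The forecaster judged that the methoxymethyl group would leave the alkyne nearly unpolarized and that C3, with only its hydrogen, would be the more open carbon. The forecaster concluded that N8-C3 should be the shorter forming bond at the transition state and that N6-C7 should be the longer. Both forming bonds were expected to lie roughly midway between separated partners and finished ring, so the transition state should be central. The forecaster expected bending of both the azide and the alkyne before orbital overlap could pay off, and it reasoned that this cost would fix the height of the barrier.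

The calculation locates a saddle point with a single imaginary frequency of 367i cm-1. N8-C3 makes up 32% of the stretching of the two forming bonds in the imaginary mode, and N6-C7 makes up 68% of the stretching of the two forming bonds in the imaginary mode. The optimised structure has N8-C3 measuring 2.22 Å at the transition state. The forecast of 2.15 Å for N8-C3 was 0.07 Å too short, which counts as a hit. The other forming bond appears as N6-C7 measuring 2.14 Å. The forecast of 2.27 Å for N6-C7 was 0.13 Å too long, which counts as a hit. Side by side, N8-C3 at the transition state, 2.22 Å, is longer than N6-C7, 2.14 Å. The forecast that N8-C3 would be the shorter forming bond does not hold. For comparison, the closed ring has N8-C3 measuring 1.36 Å at the product end of the path and N6-C7 measuring 1.37 Å.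

Lengths give one view of the saddle point, and electron counts give another. Charges are IAO charges and bond orders are Wiberg bond orders in the IAO basis, at B3LYP-D3(BJ)/def2-SVP. The two new links appear as N8-C3 with a bond order of 0.27 at the transition state and N6-C7 with a bond order of 0.31. Inside the partners, the computed structure has N2-N6 with a bond order of 2.11 and C3-C7 with a bond order of 2.53. Measured against the whole path, N8-C3 stands at 21% of its change in bond order, and N6-C7 stands at 23% of its change in bond order. The two forming bonds have made 22% of their change in bond order on average, and the same structure has a synchronicity of 0.96 at the transition state. N6-C7 and N8-C3 are about equally far along at the transition state. The path runs in one stage. On its place along the path: the blind forecast that the transition state would be central does not hold: the transition state is early.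

The charges tell how the electrons are shared out at this point. Partner A has taken up 0.04 e of charge at the transition state, and partner B has given up 0.04 e of charge at the transition state. Atom by atom, the calculation pairs a charge of -0.25 e on N8 at the reactant end of the path with a charge of -0.17 e on N8 at the transition state. The carbon partner of that atom pairs a charge of -0.22 e on C3 at the reactant end of the path with a charge of -0.18 e on C3 at the transition state.

Energy comes next. Unless something else is named, barriers are counted from the complex of the two partners and given in electronic energy, in the gas phase, at ωB97M-V/def2-TZVP//B3LYP-D3(BJ)/def2-SVP. Bending each partner into its saddle-point shape has a price: the electronic distortion energy of partner B at B3LYP-D3(BJ)/def2-SVP in the gas phase, 6.8 kcal/mol, is smaller than that of partner A, 18.8 kcal/mol. Between the bent partners the calculation finds an electronic interaction energy of -12.9 kcal/mol between the two distorted partners at the transition state at B3LYP-D3(BJ)/def2-SVP in the gas phase. Over the whole path, the closing of the ring comes with a -68.4 kcal/mol reaction energy at ωB97M-V/def2-TZVP//B3LYP-D3(BJ)/def2-SVP in the gas phase, in electronic energy, between the minima at the two ends of the path. The climb to the saddle point comes out as a barrier of 12.8 kcal/mol at B3LYP-D3(BJ)/def2-SVP in the gas phase, in electronic energy, above the separated molecules. Next comes a barrier of 23.0 kcal/mol at ωB97M-V/def2-TZVP//B3LYP-D3(BJ)/def2-SVP in the gas phase, in electronic energy, above the complex of the two partners. The blind forecast of 25.0 kcal/mol for the barrier in electronic energy above the complex of the two partners at ωB97M-V/def2-TZVP//B3LYP-D3(BJ)/def2-SVP in the gas phase was 2.0 kcal/mol too high, which counts as a hit.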